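`COB(OC)[C:8]1=[CH:3][C@H:11]2[O:7][C:1](=O)[C@:2]1(F)[CH:6]=[CH:4]2>>O=[C:1]=[O:7].COB(OC)[c:8]1[c:2](F)[cH:6][cH:4][cH:11][cH:3]1`

`O=[C:1]1[O:7][C@@H:11]2[CH:4]=[CH:6][C@@:2]1(F)[CH:8]=[CH:3]2>>O=[C:1]=[O:7].F[c:2]1[cH:6][cH:4][cH:11][cH:3][cH:8]1`

The pair shown is made of two reactions of a single class: from left to right as drawn, a retro-Diels-Alder loss of carbon dioxide from the bicyclic adduct of a 2-pyrone and an alkyne each time.

In both reactions the same labelled skeleton stands on the left-hand side: one bicyclic molecule with bridgehead atoms C2 and C11, joined by three two-atom bridges, namely C1 and O7, C6 and C4, C8 and C3, with a fluorine atom on C2 and a carbonyl oxygen on C1. In both, the right-hand side holds two molecules: carbon dioxide, made of C1, O7 and the carbonyl oxygen, and a six-membered benzene ring made of C2, C6, C4, C11, C3 and C8. Two bonds break, the same in each reaction: C2-C1 and C11-O7. No pair of atoms that is unbonded on the left-hand side is bonded on the right-hand side. O7-C1 rises to a double bond. The bonds C8-C3 and C6-C4, double on the left-hand side, and C2-C6, C2-C8, C4-C11 and C11-C3, single there, stand as bonds of the benzene ring on the right-hand side. The changed group stands on C8 on both sides: a dimethoxyboryl group, bonded through boron, in the dimethoxyboryl member, and a hydrogen atom in the hydrogen member. Neither of the bonds that break touches C8. It is bonded to C2, the atom that gives up C2-C1, and C3 stands between it and C11, the atom that gives up C11-O7. On the right-hand side the group sits on the ring carbon next to C2, which bears the fluorine.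

Lower means more negative or less positive, and a lower member is named only where the two differ by more than 1.0 kcal/mol; a reaction energy is, for both members, the difference between the separate, relaxed molecules of the two sides, left-hand side subtracted from right-hand side; the level B3LYP-D3(BJ)/def2-SVP and the gas phase are common to the four reaction energies; neither kind of energy has structures of its own: structures and harmonic frequencies are those of B3LYP-D3(BJ)/def2-SVP; zero-point correction means adding, for each molecule, the energy that its harmonic vibrations keep at absolute zero.

The reaction energies in electronic energy are -49.4 kcal/mol (the dimethoxyboryl member) and -53.5 kcal/mol (the hydrogen member); the hydrogen member's reaction energy is the lower of the two, by 4.1 kcal/mol.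

The dimethoxyboryl member has a reaction energy of -51.2 kcal/mol in the zero-point-corrected energy, the hydrogen member one of -55.1 kcal/mol: the hydrogen member is lower in reaction energy by 3.9 kcal/mol.

The hydrogen member's reaction energy less the dimethoxyboryl member's equals the energy of an exchange on paper, in which the hydrogen member's reaction runs forwards and the dimethoxyboryl member's backwards.

As the kind of energy changes, the dimethoxyboryl member's reaction energy shifts by -1.8 kcal/mol, the hydrogen member's by -1.6 kcal/mol: the difference goes from -4.1 kcal/mol to -3.9 kcal/mol, a change of 0.2 kcal/mol.

The count for this class covers 326 pairs built from 245 reactions: a pair's difference changes by a median of 0.1 kcal/mol, against 1.8 kcal/mol for a reaction energy alone, both as sizes; in eight pairs out of ten the change is 0.2 kcal/mol or less; of 247 pairs with a lower member in electronic energy, that member is still the lower in the zero-point-corrected energy in 240, the other one in none, and the call is too close in 7; that count includes this pair.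

For one more pair from the class, carry the difference in electronic energy over unchanged; eight times out of ten the difference in the zero-point-corrected energy lies within 0.2 kcal/mol of that; of the 247 ranked pairs the ranking survives in 240; for a single reaction energy the median shift is 1.8 kcal/mol, two times the difference's 0.1 kcal/mol or more; the counts compare one setting with the other and give no verdict on the harmonic treatment.

The rule, applied to this pair, misses by 0.2 kcal/mol, within the 0.2 kcal/mol allowed; and the hydrogen member keeps the lower reaction energy from electronic energy to the zero-point-corrected energy.

How often such an estimate holds was counted on some computed cases of the class; for further cases it may hold less often.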